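In `C[C:2](F)=[C:3]=O.COC(=O)OC[CH:5]=[O:6]>>COC(=O)OC[C@H:5]1[C@:2](C)(F)[C:3](=O)[O:6]1` you have to make two bonds, C2-C5 and C3-O6, and no bond is drawn as breaking outright. The step drawn here, read from left to right, is a [2+2] cycloaddition of a ketene with a carbonyl compound to a beta-lactone. So what do you find on each side of the arrow, and what is attached to the atoms that react?

Start with the ketene, `C[C:2](F)=[C:3]=O`. C3 stands in the middle of two double bonds: one goes to C2, the other to an oxygen that carries no label. C3 bears nothing else. C2 carries the substituents of this ketene, a methyl group and a fluorine atom.

Now take the partner, `COC(=O)OC[CH:5]=[O:6]`. What kind of carbonyl compound is it? An aldehyde: C5 is double-bonded to O6 and bears one hydrogen and a methylene group. That methylene carbon is bonded to an oxygen of a methyl carbonate group, which places the carbonate next door to the reacting carbon, with the methylene group between them. O6 has no bonded partner other than C5.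

What happens to the double bonds at the reacting atoms? C2-C3 drops to a single bond. C5-O6 drops to a single bond as well. Each new bond joins an atom of one molecule to an atom of the other: C2-C5 links the carbon holding methyl and fluorine to the aldehyde carbon, and C3-O6 links the middle carbon of the ketene to the aldehyde oxygen.

Now read the product, `COC(=O)OC[C@H:5]1[C@:2](C)(F)[C:3](=O)[O:6]1`. Walk round its ring: from C5 to C2, from C2 to C3, from C3 to O6, and from O6 to C5. You count four ring atoms, three carbons and one oxygen. The unlabelled oxygen stays on C3 as a carbonyl group, so C3 is now the carbonyl carbon of a cyclic ester. C2 bears the methyl group, the fluorine atom, C3 and C5. C5 bears its hydrogen, the methylene group with the carbonate, C2 and O6. Each of these two ring carbons therefore holds four different groups, and the product is drawn with a definite configuration at both.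

How far along the path from the two partners to this ring does the saddle point lie, and where does that place the step among its like?

A bond's progress is the share made of its change in Wiberg bond order from end to end of the path; the energies, electronic, in the gas phase, at B3LYP-D3(BJ)/def2-SVP, count from the complex of the two partners. 21.1 kcal/mol up to the saddle point, -38.4 kcal/mol from end to end of the path. At the saddle point C2-C5 measures 2.36 Å (bond order 0.25) and C3-O6 measures 1.84 Å (bond order 0.37). There the two forming bonds have come 30% of their way on the mean; in its class, 342 steps computed alike, the median is 34% and eight of ten lie between 29% and 41%: this step lies at the lower edge of that span. Up to a reaction energy of -30.7 kcal/mol, their median, these steps make up the more downhill half, with saddle points at a median of 32%; the other half at 36%: in this class the two halves do not part clearly; this step is of the more downhill half. Over 87 classes computed alike the classes' saddle points lie at a median of 27% in the most downhill third of the classes, by their median reaction energies (-107.9 kcal/mol to -31.5 kcal/mol), of 39% in the middle third and of 51% in the third at the uphill end (-9.5 kcal/mol to +39.7 kcal/mol); this step's class, at -30.7 kcal/mol, stands in the middle third; for related steps textbooks know this direction, the more downhill the earlier the saddle point, as the Hammond postulate.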